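Start where the forecaster started. It could see the two structures, the bond that breaks, the level and the medium. What could it not see? Any energy, any distance, any bond order. So look at the same drawing with it: `CC(=O)N(C)[C:3]1=[CH:7][CH:8]=[CH:6][CH2:2][S:9]1>>CC(=O)N(C)[C:3](/[CH:7]=[CH:8]\[CH:6]=[CH2:2])=[S:9]`.

The step drawn here, read from left to right, is a six-electron ring opening of a 2H-thiopyran, in which the bond from sulfur to the saturated ring carbon breaks, to an open-chain thiocarbonyl compound with a cis middle double bond.

Read the left side with me. The ring has six atoms, one of them sulfur. Walk round it from sulfur: S9, C3, C7, C8, C6, C2, and back to S9. C2 is the saturated carbon, and C3 carries a nitrogen with a methyl group and an acetyl group. Now the right side. S9-C2 breaks, and C2 ends up as a methylene end. S9-C3 rises to a double bond, and so do C2-C6 and C8-C7. C6-C8 and C7-C3 each drop to a single bond.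

What would you forecast from that alone? The forecaster reasoned that a thiocarbonyl π bond was much weaker than the sulfur-carbon single bond it replaced. It concluded that the open form should lie above the ring by a fair margin. The transition state should then lie late, and the breaking bond should be strongly stretched. The forecaster reasoned that the poor thiocarbonyl and the missing solvent would push the barrier up. It expected the nitrogen lone pair to bring the barrier back somewhat, but the acetyl group would mute that donation.

Now open the calculation. The saddle point has a single imaginary frequency of 330i cm-1. How long is the breaking bond? You begin with an S9-C2 distance of 1.83 Å at the reactant end of the path and arrive at an S9-C2 distance of 2.52 Å at the transition state. The forecast of 2.45 Å for S9-C2 was 0.07 Å too short, which counts as a hit.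

What do the electrons do meanwhile? For this part, the charges are IAO charges and the bond orders are of Wiberg's kind, in the IAO basis, at B3LYP-D3(BJ)/def2-SVP. The calculation places 0.14 e on S9 at the reactant end of the path and -0.10 e on S9 at the transition state. The other end of the bond shows -0.31 e on C2 at the reactant end of the path and -0.21 e on C2 at the transition state.

And how far has each bond come? The breaking bond has an S9-C2 bond order of 0.35, and S9-C2 stands at 68% of its change in bond order. Three ring bonds stand at an S9-C3 bond order of 1.42, a C2-C6 bond order of 1.52 and a C8-C7 bond order of 1.45. The two ring bonds drawn double on the left show a C6-C8 bond order of 1.36 and a C7-C3 bond order of 1.32. Along the path the bonds change in one stage. The blind forecast that the transition state would be late holds: the saddle point is late.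

That leaves the question of cost. Here unless something else is named, barriers are counted from the reactant at its lowest located minimum and given in electronic energy, in the gas phase, at ωB97M-V/def2-TZVP//B3LYP-D3(BJ)/def2-SVP. For the whole step the calculation has a reaction energy of 15.3 kcal/mol in electronic energy between the reactant and the product, each at its lowest located minimum at ωB97M-V/def2-TZVP//B3LYP-D3(BJ)/def2-SVP in the gas phase. The climb to the saddle point comes out as a 33.1 kcal/mol barrier in electronic energy above the reactant at its lowest located minimum at ωB97M-V/def2-TZVP//B3LYP-D3(BJ)/def2-SVP in the gas phase. The blind forecast of 28.0 kcal/mol for the barrier in electronic energy above the reactant at its lowest located minimum at ωB97M-V/def2-TZVP//B3LYP-D3(BJ)/def2-SVP in the gas phase was 5.1 kcal/mol too low.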